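Exam question: for the step `C[C:6]([CH:1]=[CH2:7])=[CH2:4].N#C[C:3]#[CH:2]>>C[C:6]1=[CH:1][CH2:7][C:3](C#N)=[CH:2][CH2:4]1`, what does "the barrier" mean, and how high is it?

Two bonds have to be made, C7-C3 and C4-C2; what gives way is multiple bonding inside each partner, and no two atoms joined at the start end up apart. C7-C1 drops to a single bond. C6-C4 drops to a single bond. C1-C6 rises to a double bond. C3-C2 is drawn triple in `[CH:2]#[C:3]C#N` and double in `C[C:6]1=[CH:1][CH2:7][C:3](C#N)=[CH:2][CH2:4]1`. The cyano group stays on C3, the methyl group stays on C6, and the product holds a ring of six atoms: C6, C1, C7, C3, C2 and C4. The step drawn here, read from left to right, is a Diels-Alder reaction with an alkyne as the dienophile.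

Three questions stay open. From which starting point is the climb counted? How far does its height move with the method on unchanged geometries? How far does it move with the medium?

A height needs a convention: energies are given in electronic energy at ωB97M-V/def2-TZVP//B3LYP-D3(BJ)/def2-SVP in the gas phase and a barrier is counted from the separated molecules, unless something else is named. The calculation gives a 19.9 kcal/mol barrier in electronic energy above the separated molecules at ωB97M-V/def2-TZVP//B3LYP-D3(BJ)/def2-SVP in the gas phase.

The two partners can also meet as a complex, and that minimum is a starting point of its own. From there, the same saddle point stands at a 20.1 kcal/mol barrier in electronic energy above the complex of the two partners at ωB97M-V/def2-TZVP//B3LYP-D3(BJ)/def2-SVP in the gas phase. The same comparison can be made with the method that produced the geometries. How far apart do the two zeros lie there? The barrier in electronic energy at B3LYP-D3(BJ)/def2-SVP in the gas phase counted from the complex of the two partners and that counted from the separated molecules lie 0.6 kcal/mol apart, which counts as about the same. The depth of the complex is no sharp number here: in a double-zeta basis close partners borrow each other's basis functions, and that lowers both the complex and the transition state by a few kcal/mol against the separated molecules.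

Now keep the geometries and change the method. What does each one give? The barrier in electronic energy above the separated molecules in the gas phase, always with the saddle point and the minima on both sides as optimised at B3LYP-D3(BJ)/def2-SVP, comes to 13.3 kcal/mol at B3LYP-D3(BJ)/def2-SVP, 16.6 kcal/mol at M06-2X/6-31G(d), 11.3 kcal/mol at PBE0-D3(BJ)/def2-SVP and 19.9 kcal/mol at ωB97M-V/def2-TZVP. Each single-point method can also be read against the method of the geometries. Set against B3LYP-D3(BJ)/def2-SVP, M06-2X/6-31G(d)//B3LYP-D3(BJ)/def2-SVP raises the barrier, counted from the separated molecules, by 3.3 kcal/mol; both barriers are in electronic energy in the gas phase. In the same way, set against B3LYP-D3(BJ)/def2-SVP, PBE0-D3(BJ)/def2-SVP//B3LYP-D3(BJ)/def2-SVP lowers the barrier, counted from the separated molecules, by 2.0 kcal/mol; both barriers are in electronic energy in the gas phase.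

The medium comes last. At B3LYP-D3(BJ)/def2-SVP, in electronic energy, the SMD (solvation model based on density) continuum model of acetonitrile in place of the gas phase lowers the barrier, counted from the separated molecules, by 1.8 kcal/mol. Alongside that, at B3LYP-D3(BJ)/def2-SVP, in electronic energy, a conductor-like polarizable continuum model of toluene in place of the gas phase moves the barrier, counted from the separated molecules, by 0.5 kcal/mol: the two values count as about the same. In the same way, at B3LYP-D3(BJ)/def2-SVP, in electronic energy, the SMD (solvation model based on density) continuum model of toluene in place of the gas phase moves the barrier, counted from the separated molecules, by 0.9 kcal/mol: the two values count as about the same.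

Where does the step lead? The step has a reaction energy that comes to -68.5 kcal/mol in electronic energy between the minima at the two ends of the path at B3LYP-D3(BJ)/def2-SVP in the gas phase. It also has a reaction energy that comes to -68.7 kcal/mol in electronic energy between the minima at the two ends of the path at ωB97M-V/def2-TZVP//B3LYP-D3(BJ)/def2-SVP in the gas phase.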